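The ring in which the bonds change, in `CC(=O)[CH:5]=[N+:3]=[N-:6].CO[C:9]#[CH:2]>>CO[C:9]1=[CH:2][C@@H:5](C(C)=O)[N:3]=[N:6]1`, has five atoms: C5, N3 and N6 of the diazo compound and C2 and C9 of the alkyne. The step drawn here, read from left to right, is a 1,3-dipolar cycloaddition of a diazo compound to an alkyne. In the diazo compound, C5 carries a hydrogen and the acetyl group and is double-bonded to N3, which holds a formal positive charge; N6, at the end of the chain, holds a formal negative charge. In the alkyne, C9 bears the methoxy group, C2 bears a hydrogen, and a triple bond joins the two carbons. Two bonds form: C5-C2 forms between the carbon of the diazo compound and the terminal carbon of the alkyne, and N6-C9 forms between the terminal nitrogen and the carbon with the methoxy group. C5-N3 drops to a single bond. C2-C9 is triple in the alkyne and double in the ring as drawn, while N3-N6 is drawn double on both sides of the arrow. In the five-membered ring of the drawn structure, C5 keeps its hydrogen and the acetyl group, C9 keeps the methoxy group, and the formal charges on N3 and N6 are gone. The transition state is s-trans, with the oxygen of the non-reacting carbonyl group on the side of its bond to C5 away from the double bond C5-N3.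

For the path that follows, energies are given in electronic energy at B3LYP-D3(BJ)/def2-SVP in the gas phase and a barrier is counted from the complex of the two partners, unless something else is named. For the changing bonds, charges are IAO charges and bond orders are Wiberg bond orders in the IAO basis. The atom pairs to look at are C5 with C2 and N6 with C9. Once 3% of the stretch of the path in which the bonds change lies behind, the electronic energy at B3LYP-D3(BJ)/def2-SVP in the gas phase has come to 12.3 kcal/mol above the complex of the two partners; C5-C2 measures 2.57 Å (bond order 0.07), N6-C9 measures 2.51 Å (0.07). Where on the path does the transition state lie? 30% of the stretch of the path in which the bonds change lies before the transition state. How high does the energy stand at that saddle point? The calculation gives a barrier of 19.1 kcal/mol at B3LYP-D3(BJ)/def2-SVP in the gas phase, in electronic energy, above the complex of the two partners. Beside it stands a barrier of 21.4 kcal/mol at ωB97M-V/def2-TZVP//B3LYP-D3(BJ)/def2-SVP in the gas phase, in electronic energy, above the complex of the two partners. How far have the two forming bonds come at the transition state? The two forming bonds have made 26% of their change in bond order at the transition state, on average: by that measure (under 40% early, over 60% late) it is early; where it lies on the way, in per cent of the stretch, is another measure. The path has a single stage. What do C5-C2 and N6-C9 look like beyond the transition state? Once 75% of the stretch of the path in which the bonds change lies behind, the electronic energy at B3LYP-D3(BJ)/def2-SVP in the gas phase has come to 17.2 kcal/mol below the complex of the two partners; C5-C2 measures 1.75 Å (bond order 0.87), N6-C9 measures 1.80 Å (0.78). From the point at 75% of that stretch the energy has 34.2 kcal/mol yet to fall to the minimum at the product end of the path. The computed step has a reaction energy of -51.4 kcal/mol at B3LYP-D3(BJ)/def2-SVP in the gas phase, in electronic energy, between the minima at the two ends of the path.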